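How does this step run, bond by bond: `CC[c:9]1nc[cH:8][n:3][n:1]1.Clc1cccc([C:6]#[CH:5])c1>>CC[c:9]1nc[cH:8][cH:5][c:6]1-c1cccc(Cl)c1.[N:3]#[N:1]`?

Let us begin with the frontier orbitals of the two molecules, and partner A is `CC[c:9]1nc[cH:8][n:3][n:1]1`, which bears N1, N3, C8 and C9, and partner B is `[CH:5]#[C:6]c1cccc(Cl)c1`, which bears C5 and C6. Partner A has the HOMO of partner A at -6.4 eV at B3LYP-D3(BJ)/def2-SVP and the LUMO of partner A at -2.1 eV at B3LYP-D3(BJ)/def2-SVP. Partner B has the HOMO of partner B at -6.7 eV at B3LYP-D3(BJ)/def2-SVP and the LUMO of partner B at -1.4 eV at B3LYP-D3(BJ)/def2-SVP. Pairing each filled orbital with the other molecule's empty one, the gap from the HOMO of partner A to the LUMO of partner B at B3LYP-D3(BJ)/def2-SVP, 5.0 eV, is larger than the gap from the HOMO of partner B to the LUMO of partner A at B3LYP-D3(BJ)/def2-SVP, 4.6 eV. Which partner gives electrons once they meet? Keep that question open while we read the drawing.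

Partner A is a six-membered ring holding three nitrogens. C9 carries the ethyl group, C8 carries a hydrogen, and the adjacent N1 and N3 link the two carbons along one side of the ring. In partner B, C6 carries the chlorophenyl ring and C5 is the terminal carbon with its hydrogen. Two bonds form, C9-C6 and C8-C5, and two break, C9-N1 and N3-C8. N1 and N3 stay joined and leave as dinitrogen.

The step drawn here, read from left to right, is a Diels-Alder reaction of a triazine or pyridazine with an alkyne in which dinitrogen leaves in the same kinetic step. From the saddle point the path followed at this level leads down to the aromatic ring and dinitrogen and passes the bicyclic adduct's geometry without stopping at a minimum.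

So what does the saddle point look like? Do the two new bonds arrive evenly, and how do the ring bonds respond? Partner A brings a C9-N1 distance of 1.34 Å at the reactant end of the path and an N3-C8 distance of 1.33 Å. At the saddle point, C9-C6 at the transition state, 2.46 Å, is longer than C8-C5, 1.97 Å. In the ring, C9-N1 at the transition state, 1.38 Å, and N3-C8, 1.39 Å, are about the same.

How far has each bond come? The bond orders are of Wiberg's kind, in the IAO basis and the charges are IAO charges, at B3LYP-D3(BJ)/def2-SVP. Of the new bonds, C8-C5 has made 32% of its change in bond order at the transition state, while C9-C6 has made 17% of its change in bond order. For the bonds that break, C9-N1 has made 13% of its change in bond order, and N3-C8 has made 19% of its change in bond order. Along the path N3-C8 and C9-N1 change together, and along the path N3-C8 lags behind C8-C5. The four forming and breaking bonds have made 20% of their change in bond order on average at the transition state, and this is an early transition state. As for its shape, the path runs in two stages through a single transition state, with no minimum between them.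

Now the question of the electrons: partner B has given up 0.04 e of charge at the transition state, and partner A has taken up 0.04 e of charge at the transition state.

How high is the climb, and where does it end? Unless something else is named, barriers are counted from the separated molecules and given in free energy (low modes after Grimme, 1 M), in the gas phase, at ωB97X-D/def2-SVP//B3LYP-D3(BJ)/def2-SVP. The calculation gives a 35.2 kcal/mol barrier at ωB97X-D/def2-SVP//B3LYP-D3(BJ)/def2-SVP in the gas phase, in free energy (low modes after Grimme, 1 M), above the separated molecules. The step ends at a reaction energy of -93.0 kcal/mol at ωB97X-D/def2-SVP//B3LYP-D3(BJ)/def2-SVP in the gas phase, in free energy (low modes after Grimme, 1 M), between the separate, relaxed molecules of the two sides.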